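The groups at the reacting atoms can be read straight off `C[C:8](=[O:6])[C:1](c1ccco1)=[C:3]=[O:4].[CH:7]#[CH:10]>>C[c:8]1[o:6][cH:7][cH:10][c:3](=[O:4])[c:1]1-c1ccco1`: an acetyl group and a furan ring both sit on C1, next to the ketene carbon C3, while the two alkyne carbons C7 and C10 carry hydrogen alone. As drawn, from left to right, this step is a [4+2] cycloaddition of an alpha-oxoketene with an alkyne to a 4H-pyran-4-one. On the left, `C[C:8](=[O:6])[C:1](=[C:3]=[O:4])c1ccco1` has its acetyl group attached through C8, which bears a methyl group and is double-bonded to O6. C3 is double-bonded to both C1 and O4, and the furan ring is joined to C1 through the ring carbon next to its oxygen. The partner `[CH:7]#[CH:10]` is acetylene, with a triple bond between C7 and C10. On the right, `C[c:8]1[o:6][cH:7][cH:10][c:3](=[O:4])[c:1]1-c1ccco1` is a six-membered ring with one oxygen in it and a carbonyl group across the ring from that oxygen. Two bonds are new on this side: O6-C7 and C3-C10. O6-C8 drops to a single bond, and C1-C3 drops to a single bond. C8-C1 rises to a double bond. C7-C10 drops from a triple to a double bond. The methyl group now sits on a ring carbon next to the ring oxygen, and the furan ring sits on the neighbouring ring carbon. Nothing splits off: the product holds every atom of both molecules. One set of geometries, optimised at B3LYP-D3(BJ)/def2-SVP, serves both levels; electronic energies in the gas phase are used throughout; by reaction energy is meant the difference between the separate, relaxed molecules of the two sides. At B3LYP/def2-SVP this step's reaction energy is -62.8 kcal/mol; at B3LYP-D3(BJ)/def2-SVP it is -68.0 kcal/mol; the shift is -5.2 kcal/mol. In this class, with 277 steps counted, the shift has its median at -6.0 kcal/mol; -7.2 kcal/mol to -4.8 kcal/mol holds eight of ten; this step, one of those counted, lies inside that span. On a further step of the class, its reaction energy at B3LYP/def2-SVP less 6.0 kcal/mol stands for the one at B3LYP-D3(BJ)/def2-SVP; the margin is 1.2 kcal/mol (how far the span above reaches from its median); it is the shift's spread that the margin measures: how near either level comes to the true value is another matter. Applied to this step, the rule turns -62.8 kcal/mol into -68.8 kcal/mol (less 6.0 kcal/mol), against -68.0 kcal/mol at B3LYP-D3(BJ)/def2-SVP; 0.8 kcal/mol apart, inside the margin. B3LYP-D3(BJ)/def2-SVP puts this step's reaction energy too low: on the same geometries ωB97M-V/def2-TZVP gives -59.5 kcal/mol.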